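`CC(=O)[N-:4]/[N+:5](C)=[N:2]/C.c1ccc([C:7]#[CH:1])nc1>>CC(=O)[N:4]1[N:5](C)[N:2](C)[CH:1]=[C:7]1c1ccccn1`

`CC(=O)[N-:4]/[N+:5](C)=[N:2]/C.c1cc([C:7]#[CH:1])co1>>CC(=O)[N:4]1[N:5](C)[N:2](C)[CH:1]=[C:7]1c1ccoc1`

The two reactions drawn here belong to one class: read from left to right, each is a 1,3-dipolar cycloaddition of an azimine to an alkyne.

The 2-pyridyl member and the 3-furyl member start from the same azimine. It is a chain of three nitrogens: N4 carries an acetyl group and the formal negative charge, N5 in the middle carries a methyl group and the formal positive charge, and N2 at the other end carries a methyl group and is double-bonded to N5. Each alkyne has a hydrogen on its end carbon, C1, and a ring on C7. In both members two bonds form: N2-C1 and N4-C7. N2-N5 drops to a single bond, and C1-C7 drops from a triple bond to a double bond. No atom leaves.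

The one group that is changed is the ring on C7. In the 2-pyridyl member it is a pyridine ring, six atoms with one nitrogen, joined to C7 through the ring carbon next to that nitrogen. In the 3-furyl member it is a furan ring, five atoms with one oxygen, joined to C7 through a ring carbon one atom removed from that oxygen. Either way the group sits directly on an atom that gains a bond.

Each product is a neutral ring of five atoms, N4, N5, N2, C1 and C7, with the three nitrogens in a row. The acetyl group stays on N4, the methyl groups on N5 and N2, the hydrogen on C1, and the changed ring on C7.

The kind of energy and the medium stay the same throughout: electronic energy, in the gas phase; the two barriers have one kind of zero: the separated molecules; the geometries come from B3LYP-D3(BJ)/def2-SVP for both levels; at 1.0 kcal/mol or less a gap counts as too close to call.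

At B3LYP-D3(BJ)/def2-SVP the calculation gives 4.2 kcal/mol for the 2-pyridyl member and 7.6 kcal/mol for the 3-furyl member; the 2-pyridyl member's is the lower by 3.4 kcal/mol.

The 2-pyridyl member's barrier stands at 9.5 kcal/mol and the 3-furyl member's at 12.6 kcal/mol at B3LYP-D3(BJ)/def2-TZVP; the gap is 3.1 kcal/mol, and the lower barrier is the 2-pyridyl member's.

Going from B3LYP-D3(BJ)/def2-SVP to B3LYP-D3(BJ)/def2-TZVP, the barrier of the 2-pyridyl member moves by +5.3 kcal/mol, that of the 3-furyl member by +5.0 kcal/mol; the gap between the two, counted as the 3-furyl member's barrier less the 2-pyridyl member's, changes from +3.4 kcal/mol to +3.1 kcal/mol, by 0.3 kcal/mol.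

Across 532 counted pairs of 359 reactions in this class, the same change of level moves a barrier by 5.1 kcal/mol in the median and a pair's gap by 0.6 kcal/mol, sizes without sign; eight of ten gaps move by 1.4 kcal/mol or less; among the 355 pairs with a called gap at B3LYP-D3(BJ)/def2-SVP the order is the same at B3LYP-D3(BJ)/def2-TZVP for 311, the other way round for none and too close to call for 44; this pair is one of those counted.

Where a further pair of the class comes in, take the gap at B3LYP-D3(BJ)/def2-SVP as the estimate of the gap at B3LYP-D3(BJ)/def2-TZVP, usually to within 1.4 kcal/mol; the barriers themselves move at least twice as far: 5.1 kcal/mol in the median against 0.6 kcal/mol; the 1.4 kcal/mol comes from the spread of the gaps' moves and holds nothing of the error of either level.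

Worked on this pair: a move of 0.3 kcal/mol, within the 1.4 kcal/mol that eight of ten keep; the 2-pyridyl member has the lower barrier at B3LYP-D3(BJ)/def2-SVP and at B3LYP-D3(BJ)/def2-TZVP alike: the order holds.

How often such an estimate holds was counted on some computed cases of the class; for further cases it may hold less often.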